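Two new bonds have to be made in `C[C:3](C)=[S+:9][O-:8].COC[C:5](C(=O)OC)=[CH2:7]>>COC[C@@:5]1(C(=O)OC)[O:8][S:9][C:3](C)(C)[CH2:7]1`: C3-C7 and O8-C5. No bond is broken outright. C3-S9 drops to a single bond, and C7-C5 drops to a single bond. S9-O8 is drawn as a single bond on both sides. On the left, C3 carries two methyl groups and a double bond to S9, and S9 carries O8, with a formal positive charge on sulfur and a formal negative charge on oxygen. In the alkene, C7 is the methylene end, while C5 bears the methoxycarbonyl group and the methoxymethyl group. C3 takes C7, and O8 takes C5. The product is a neutral ring of five atoms, running C5, O8, S9, C3, C7. The step drawn here, read from left to right, is a 1,3-dipolar cycloaddition of a sulfine (a thiocarbonyl oxide) to an alkene.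

The saddle point and the minima on both sides were optimised at B3LYP-D3(BJ)/def2-SVP in gas phase. At the saddle point the reacting atoms form a ring of five atoms, and the transition state is exo, with the ester carbonyl group s-cis to the reacting C7-C5 double bond. Every other level here is a single point on those structures. How high is the barrier to this step? How far does that number differ from level to level? What energy separates the two sides of the equation at each level?

For what comes now, barriers are counted from the separated molecules; unless something else is named they are given in electronic energy, in the gas phase, at B3LYP-D3(BJ)/def2-SVP. Three functionals stand beside the one used for the geometry, and the third of them comes with two basis sets. The shifts are taken in that order. Set against B3LYP-D3(BJ)/def2-SVP, M06-2X/6-31G(d)//B3LYP-D3(BJ)/def2-SVP raises the barrier, counted from the separated molecules, by 3.4 kcal/mol, both in electronic energy in the gas phase. Next, set against B3LYP-D3(BJ)/def2-SVP, PBE0-D3(BJ)/def2-TZVP//B3LYP-D3(BJ)/def2-SVP raises the barrier, counted from the separated molecules, by 8.7 kcal/mol, both in electronic energy in the gas phase. With the third functional and its first basis set, set against B3LYP-D3(BJ)/def2-SVP, ωB97X-D/def2-SVP//B3LYP-D3(BJ)/def2-SVP raises the barrier, counted from the separated molecules, by 5.3 kcal/mol, both in electronic energy in the gas phase. With that functional and its second basis set, set against B3LYP-D3(BJ)/def2-SVP, ωB97X-D/6-311+G(d,p)//B3LYP-D3(BJ)/def2-SVP raises the barrier, counted from the separated molecules, by 8.2 kcal/mol, both in electronic energy in the gas phase.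

The barriers themselves stand in the same order. The reference for these shifts is a barrier of 7.2 kcal/mol in electronic energy above the separated molecules at B3LYP-D3(BJ)/def2-SVP in the gas phase. The first of the three functionals gives the step a barrier of 10.5 kcal/mol in electronic energy above the separated molecules at M06-2X/6-31G(d)//B3LYP-D3(BJ)/def2-SVP in the gas phase. The second gives a barrier of 15.9 kcal/mol in electronic energy above the separated molecules at PBE0-D3(BJ)/def2-TZVP//B3LYP-D3(BJ)/def2-SVP in the gas phase. The third, with its first basis set, gives a barrier of 12.5 kcal/mol in electronic energy above the separated molecules at ωB97X-D/def2-SVP//B3LYP-D3(BJ)/def2-SVP in the gas phase. With its second basis set, the calculation arrives at a barrier of 15.4 kcal/mol in electronic energy above the separated molecules at ωB97X-D/6-311+G(d,p)//B3LYP-D3(BJ)/def2-SVP in the gas phase.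

Now the two ends of the step, level by level in that same sequence. The series opens with a reaction energy of -37.5 kcal/mol in electronic energy between the separate, relaxed molecules of the two sides at B3LYP-D3(BJ)/def2-SVP in the gas phase. Next stands a reaction energy of -46.2 kcal/mol in electronic energy between the separate, relaxed molecules of the two sides at M06-2X/6-31G(d)//B3LYP-D3(BJ)/def2-SVP in the gas phase. The second functional yields a reaction energy of -27.5 kcal/mol in electronic energy between the separate, relaxed molecules of the two sides at PBE0-D3(BJ)/def2-TZVP//B3LYP-D3(BJ)/def2-SVP in the gas phase. The third, with its first basis set, yields a reaction energy of -43.4 kcal/mol in electronic energy between the separate, relaxed molecules of the two sides at ωB97X-D/def2-SVP//B3LYP-D3(BJ)/def2-SVP in the gas phase. The series closes with a reaction energy of -36.6 kcal/mol in electronic energy between the separate, relaxed molecules of the two sides at ωB97X-D/6-311+G(d,p)//B3LYP-D3(BJ)/def2-SVP in the gas phase. Outside that comparison, ωB97M-V/def2-TZVP, which benchmarks usually find more accurate, gives this step a barrier of 18.5 kcal/mol and a reaction energy of -30.9 kcal/mol on the same geometries.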